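`C/C(OC(C)C)=[C:8]1\[CH2:9][C:3](=O)[O:2]1`

The bonds to break, C9-C3 and O2-C8, stand in the reaction `C/C(OC(C)C)=[C:8]1\[CH2:9][C:3](=O)[O:2]1>>CC(OC(C)C)=[C:8]=[CH2:9].O=[C:3]=[O:2]`.

The step drawn here, read from left to right, is a loss of carbon dioxide from a 4-alkylidene beta-lactone to an allene.

What is the molecule on the left? It holds a four-membered ring of O2, C3, C9 and C8. C3 bears a carbonyl oxygen beside its ring bonds to O2 and C9. C9 is a methylene carbon with two hydrogens. C8 carries a double bond outward from the ring, to a carbon that bears a methyl group and an isopropoxy group.

What stands on the right? There are two separate molecules. One is the allene `[CH2:9]=[C:8]=C(C)OC(C)C`, in which C8 carries two double bonds: one to the methylene carbon C9, one to the carbon with the methyl and isopropoxy groups. The other is carbon dioxide, `O=[C:3]=[O:2]`, whose carbon is C3 and one of whose oxygens is O2.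

What differs between the two sides? No new pair of atoms is joined. C9-C3 is lost, parting the methylene carbon from the carbonyl carbon. O2-C8 is lost, parting the ring oxygen from C8. C9-C8 rises to a double bond. C3-O2 rises to a double bond.

Electronic energies in the gas phase are used throughout; one set of geometries, optimised at B3LYP-D3(BJ)/def2-SVP, serves both levels; each reaction energy is taken between the separate, relaxed molecules of the two sides. The reaction energy of this step is -3.4 kcal/mol at B3LYP/def2-SVP, -0.1 kcal/mol at B3LYP-D3(BJ)/def2-SVP, a shift of +3.3 kcal/mol. For this class (62 counted steps), shifts run from +2.9 kcal/mol to +4.5 kcal/mol in eight cases of ten, with a median of +3.3 kcal/mol; this step, one of those counted, lies inside that span. For a further step in this class, the class's rule gives that step's reaction energy at B3LYP-D3(BJ)/def2-SVP as the one at B3LYP/def2-SVP plus 3.3 kcal/mol, allowing 1.2 kcal/mol (how far that span reaches from its median); the margin is on the shift between the two levels alone, not on how accurate either level is. On this step -3.4 kcal/mol plus 3.3 kcal/mol gives -0.1 kcal/mol, which is the value computed at B3LYP-D3(BJ)/def2-SVP to the tenth; the rule aside, 3.3 kcal/mol separates the value at B3LYP/def2-SVP from the value at B3LYP-D3(BJ)/def2-SVP.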